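Let us start with what stands on the board, `NO/[C:1](N)=[CH:7]/[OH:9]`. C1 carries an amino group and an oxygen that itself bears an amino group. Its neighbour C7 carries the hydroxyl oxygen O9 and the hydrogen H7. C1 and C7 are drawn with a double bond between them.

Now the other side, `[H]/[O+:9]=[C-:7]\[CH:1](N)ON`. H7 has left C7 and sits on C1, which keeps both of its heteroatom groups and now has four single bonds. C7 is left with only two neighbours, C1 and O9, and it is drawn with a formal negative charge next to a formal positive charge on O9. In the drawing the link from C7 to O9 is double and the link from C1 to C7 is single.

So the bookkeeping is brief. C7-H7 breaks. C1-H7 forms. The hydrogen moves from one carbon to the adjacent one, and at the saddle point the reacting atoms C1, C7 and H7 form a ring of three atoms.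

Before we put an energy on the board we fix our convention: the level is B3LYP-D3(BJ)/def2-SVP in the gas phase and the energies are given in electronic energy, unless something else is named; a barrier is counted from the minimum at the reactant end of the path. The saddle point and the minima on both sides of it were optimised there, and every other level we quote is a single point on those same structures.

What do we want to know? How high is the climb for this shift of a hydrogen between neighbouring carbons? And how far does that one quantity differ when the same structures are handed to other levels?

For the climb itself, on the geometries optimised at B3LYP-D3(BJ)/def2-SVP, the saddle point's and those of the minima on both sides, the barrier in electronic energy above the minimum at the reactant end of the path in the gas phase comes to 62.9 kcal/mol at B3LYP-D3(BJ)/def2-SVP, 62.7 kcal/mol at B3LYP/def2-SVP, 62.0 kcal/mol at M06-2X/def2-TZVP and 59.6 kcal/mol at ωB97M-V/def2-TZVP.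

The reaction energies get their own corner of the board. Where the geometries were optimised we have a 43.0 kcal/mol reaction energy in electronic energy between the minima at the two ends of the path at B3LYP-D3(BJ)/def2-SVP in the gas phase. With the dispersion term left off, the single points give a 43.1 kcal/mol reaction energy in electronic energy between the minima at the two ends of the path at B3LYP/def2-SVP//B3LYP-D3(BJ)/def2-SVP in the gas phase. The next level in our list yields a 42.6 kcal/mol reaction energy in electronic energy between the minima at the two ends of the path at M06-2X/def2-TZVP//B3LYP-D3(BJ)/def2-SVP in the gas phase. The last one yields a 39.4 kcal/mol reaction energy in electronic energy between the minima at the two ends of the path at ωB97M-V/def2-TZVP//B3LYP-D3(BJ)/def2-SVP in the gas phase.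

Now the shifts in the barrier, in the same order of levels. To begin, set against B3LYP-D3(BJ)/def2-SVP, B3LYP/def2-SVP//B3LYP-D3(BJ)/def2-SVP moves the barrier, counted from the minimum at the reactant end of the path, by 0.1 kcal/mol, which counts as about the same, both in electronic energy in the gas phase. Next in line, set against B3LYP-D3(BJ)/def2-SVP, M06-2X/def2-TZVP//B3LYP-D3(BJ)/def2-SVP moves the barrier, counted from the minimum at the reactant end of the path, by 0.9 kcal/mol, which counts as about the same, both in electronic energy in the gas phase. And to close the list, set against B3LYP-D3(BJ)/def2-SVP, ωB97M-V/def2-TZVP//B3LYP-D3(BJ)/def2-SVP lowers the barrier, counted from the minimum at the reactant end of the path, by 3.3 kcal/mol, both in electronic energy in the gas phase.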